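Which groups sit on the reacting atoms in `CSc1ccc([N:4]=[N+:1]=[N-:7])cc1.CO[C:3]#[CH:9]>>CO[c:3]1[n:4](-c2ccc(SC)cc2)[n:1][n:7][cH:9]1`? You find an aryl ring on N4 of the azide, a methoxy group on C3 of the alkyne, and a hydrogen on C9, the terminal carbon. The step drawn here, read from left to right, is a 1,3-dipolar cycloaddition of an azide to an alkyne.

Take the molecules one at a time. What is `CSc1ccc([N:4]=[N+:1]=[N-:7])cc1`? It is a benzene ring with two groups para to each other: a methylthio group and the azide chain. That chain runs N4, N1, N7, and it is drawn with double bonds at N4-N1 and N1-N7. The middle atom N1 carries a formal plus charge, and the end atom N7 carries a formal minus charge.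

And `[CH:9]#[C:3]OC`? It has the triple bond C3-C9, with the oxygen of the methoxy group attached to C3. The methyl group and the sulfur stand outside the bond changes.

Which bonds must form? There are two, N4-C3 and N7-C9: each end of the azide chain takes one carbon of the alkyne. N4 meets the methoxy-bearing C3, and N7 meets the hydrogen-bearing C9. At the saddle point, C3, N4, N1, N7 and C9 form a ring of five atoms.

What is new in `CO[c:3]1[cH:9][n:7][n:1][n:4]1-c1ccc(SC)cc1`? It has a five-membered ring of three nitrogens and two carbons, closed by N4-C3 and N7-C9, with N4-N1, N1-N7 and C3-C9 as ring bonds. N4 now bears the aryl ring, on the ring atom next to the methoxy-bearing C3, and no formal charge is left.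

Electronic energies in the gas phase, barriers from the separated molecules; both levels on geometries from B3LYP-D3(BJ)/def2-SVP. -5.4 kcal/mol: by so much this step's barrier moves from B3LYP/def2-SVP, 18.1 kcal/mol, to B3LYP-D3(BJ)/def2-SVP, 12.7 kcal/mol. For that change the class's median is -6.6 kcal/mol over 132 steps computed alike; eight of ten lie between -8.0 kcal/mol and -5.3 kcal/mol; this step lies inside that span. Add the class's median to a barrier at B3LYP/def2-SVP: in eight of ten or more of these steps the sum lay within 1.4 kcal/mol of the barrier at B3LYP-D3(BJ)/def2-SVP; on a next step of the class allow for as much. This step's own sum, 11.5 kcal/mol, misses its barrier at B3LYP-D3(BJ)/def2-SVP by 1.2 kcal/mol: within the allowance; with nothing added the two barriers lie 5.4 kcal/mol apart; this step is one of the 132 steps counted.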